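Let us put the two reactants next to each other on the board: `CC[CH:7]([C-:2]=[NH2+:4])[O:9]C` and `C[O:9][CH2:7][C-:2]=[NH2+:4]`. In both, C2 carries the formal negative charge and is drawn with a double bond to N4, which carries the formal positive charge. C2 is bonded to C7, and C7 bears the methoxy oxygen O9. The products are `CC/[CH:7]=[C:2](/[O:9]C)[NH2:4]` and `C[O:9][C:2]([NH2:4])=[CH2:7]`. Comparing the drawings, C2-O9 forms, C7-O9 breaks, and the formal charges are gone. The three atoms C2, C7 and O9 make up the ring of the reacting atoms at the transition state.

What is changed between the two? Only the group on C7, an ethyl group in one member and a hydrogen in the other. It sits directly on an atom that gives up a bond, the carbon from which O9 departs.

What would one say with the structures alone? The forecaster reasoned that the ethyl group would raise the reactant somewhat and would weaken the carbon-oxygen bond that has to break. The forecaster argued that C7 would flatten and take on double-bond character toward C2 at the saddle point, and that an alkyl group on such a carbon should stabilise it. It thought that any negative charge arriving on C7 would be disfavoured by the alkyl group, but it judged that this counter-effect should be small. The forecaster expected the ethyl member to have the lower barrier, and it expected the margin to be small.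

Before any energy goes on the board, our convention: the level is B3LYP-D3/TZVP in the gas phase and the energies are given in electronic energy, unless something else is named; a barrier is counted from the reactant as the data set optimised it on its own. The energies are the RGD1 data set's own, at B3LYP-D3/TZVP; the set assigned each saddle point to its reaction with a trained classifier and reports no path followed from any of them at a DFT level; bond orders and charges are ours, at B3LYP-D3(BJ)/def2-SVP on the data set's geometries. On which member sits where, the blind forecast that the ethyl member would have the lower barrier holds: the barrier in electronic energy at B3LYP-D3/TZVP in the gas phase (above the reactant as the data set optimised it on its own) for the ethyl member, 47.2 kcal/mol, is lower than that for the hydrogen member, 53.5 kcal/mol. From one member to the other, the barrier in electronic energy at B3LYP-D3/TZVP in the gas phase (above the reactant as the data set optimised it on its own) of the ethyl member lies 6.3 kcal/mol below that of the hydrogen member. As for the size of that gap: the blind forecast of 2.0 kcal/mol for the gap by which the ethyl member would lie below the other, both barriers taken in electronic energy at B3LYP-D3/TZVP in the gas phase (above the reactant as the data set optimised it on its own), came out 4.3 kcal/mol too small.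

Now we look at the two saddle points, one bond at a time. The ethyl group stands on C7. The bond to ask about is C7-O9, the one that breaks, and with it a few overall measures. Bond orders are Wiberg bond orders in the IAO basis, at B3LYP-D3(BJ)/def2-SVP on the data set's geometries. With that said, the two members are about the same in the C7-O9 distance, the mean share of their change in bond order that the two forming and breaking bonds have made and the synchronicity, all at the transition state. Then comes the bond that forms at the other carbon, where C2-O9 at the transition state of the hydrogen member, 1.88 Å, is longer than that bond at the transition state of the ethyl member, 1.84 Å. Inside each three-membered arrangement we can set the two oxygen contacts against each other: C7-O9 at the transition state of the ethyl member, 1.93 Å, is longer than C2-O9, 1.84 Å, and C2-O9 at the transition state of the hydrogen member, 1.88 Å, is shorter than C7-O9, 1.93 Å. On where each saddle point lies between its two sides, the transition state is central in both members. What remains is the product side of the step, and there the reaction energy in electronic energy at B3LYP-D3/TZVP in the gas phase (between the molecules of the two sides, each as the data set optimised it on its own) for the hydrogen member, -35.2 kcal/mol, and that for the ethyl member, -34.7 kcal/mol, are about the same.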